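What the forecaster could see in this case was a drawing and a short list: the structures, the bonds that change, the level and the medium, and no number of the calculation. The drawing is this: `C[S@:4](=[O:6])[S:7][CH:9](c1ccncc1)c1ccncc1>>C[S:4][OH:6].c1cc([C:9](c2ccncc2)=[S:7])ccn1`. As drawn, from left to right, this step is a syn elimination of a thiosulfinate over five centres, giving a thiocarbonyl compound and a sulfenic acid.

In the reactant the sulfinyl sulfur S4 carries a methyl group and the oxygen O6, and it is joined to S7. S7 is joined to C9, which bears H9 and two pyridyl rings. The drawing requires that H9-O6 forms, and that H9-C9 and S7-S4 break. C9-S7 rises to a double bond and S4-O6 drops to a single bond. The reacting atoms C9, H9, O6, S4 and S7 form a ring of five atoms at the transition state.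

The forecaster reasoned that the sulfur-sulfur bond would be weak and prone to cleavage. It expected the two pyridyl rings to conjugate with the developing carbon-sulfur double bond and to make the departing hydrogen more acidic. The sulfinyl oxygen should be a good internal acceptor for that hydrogen. The forecaster assumed that the ring of five would be easy to reach. On the other side, the forecaster judged that the new carbon-sulfur double bond would be less stable than a carbon-oxygen one. The step should therefore not be strongly downhill. The barrier was expected to come from the weighing of these points. The forecaster pictured H9 roughly midway between C9 and O6. The sulfur-sulfur bond should already be lengthened at that point. From this balance it concluded that the transition state would sit centrally between reactant and product.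

For the energies, the level is ωB97M-V/def2-TZVP//B3LYP-D3(BJ)/def2-SVP in the gas phase and the energies are given in electronic energy, unless something else is named; a barrier is counted from the reactant at its lowest located minimum. For the whole step the calculation gives a reaction energy of 17.6 kcal/mol in electronic energy between the separate, relaxed molecules of the two sides at ωB97M-V/def2-TZVP//B3LYP-D3(BJ)/def2-SVP in the gas phase. The climb to the saddle point comes out as a barrier of 23.2 kcal/mol in electronic energy above the reactant at its lowest located minimum at ωB97M-V/def2-TZVP//B3LYP-D3(BJ)/def2-SVP in the gas phase. The blind forecast of 27.0 kcal/mol for the barrier in electronic energy above the reactant at its lowest located minimum at ωB97M-V/def2-TZVP//B3LYP-D3(BJ)/def2-SVP in the gas phase was 3.8 kcal/mol too high.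

Now the geometry, beginning at carbon. The optimised structures have an H9-C9 distance of 1.11 Å at the reactant end of the path and an H9-C9 distance of 1.36 Å at the transition state. The forecast of 1.38 Å for H9-C9 was 0.02 Å too long, which counts as a hit. On the oxygen side the path ends with an H9-O6 distance of 0.98 Å at the product end of the path, and the saddle point has an H9-O6 distance of 1.24 Å at the transition state. The forecast of 1.22 Å for H9-O6 was 0.02 Å too short, which counts as a hit. The sulfur-sulfur bond appears in the path with an S7-S4 distance of 2.23 Å at the reactant end of the path and an S7-S4 distance of 2.51 Å at the transition state.

How far has each change come? Here the bond orders are of Wiberg's kind, in the IAO basis and the charges are IAO charges, at B3LYP-D3(BJ)/def2-SVP. The saddle point carries an H9-O6 bond order of 0.44 at the transition state and an H9-C9 bond order of 0.43. The remaining ring bonds stand at a C9-S7 bond order of 1.25 and an S4-O6 bond order of 1.11. The bond order of H9-C9 at the transition state, 0.43, and that of S7-S4, 0.48, are about the same. At the transition state, H9-C9 and H9-O6 are about equally far along. Along the path the bonds change in one stage. H9-O6 has made 51% of its change in bond order at the transition state, H9-C9 has made 53% of its change in bond order, and S7-S4 has made 42% of its change in bond order. The three forming and breaking bonds have made 48% of their change in bond order on average, and the blind forecast that the transition state would be central holds: the saddle point is central.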